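Read as drawn, the reactant `Cl[C:2]([CH2:1][O:9][CH:8]=[CH2:3])=[CH2:7]` is an ether in which O9 joins a methylene group, C1, to a vinyl group made of C8 and C3. C1 is attached to C2, which carries the chlorine atom and is doubly bonded to the terminal methylene C7. The chlorine is the only group on the reacting skeleton other than hydrogen; C1, C3, C7 and C8 bear hydrogens alone. The product `Cl[C:2](=[CH2:1])[CH2:7][CH2:3][CH:8]=[O:9]` is an aldehyde with a chlorinated alkene at the other end of the chain. Going from one drawing to the other, C3-C7 forms and O9-C1 breaks. C8-O9 rises to a double bond, and C1-C2 rises to a double bond. C3-C8 drops to a single bond, and C2-C7 drops to a single bond. The six reacting atoms close a ring at the transition state, and that ring has two shapes, chair and boat. Both paths change the same bonds and end in the same product, so the fork lies only in the shape of the ring.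

From the structures alone, one would expect the chair to be the easier shape. The forecaster reasoned that the two fragments would be staggered against each other in the chair, and that the hydrogens on the terminal positions would be eclipsed across the ring in the boat. It reasoned that the boat would also push C2 and C8 into closer contact. The forecaster thought the chlorine on C2 should discriminate hardly at all between the two shapes. It held that no other substituent could tip the balance toward the boat, and it expected the ordinary preference of an unsubstituted skeleton to appear undiminished.

The geometries come next. The calculation locates a saddle point with 2.28 Å for C3-C7 and 1.86 Å for O9-C1 at the chair transition state, and a second one with 2.35 Å for C3-C7 and 1.90 Å for O9-C1 at the boat transition state. How far the two bonds have come needs a definition: bond orders are Wiberg bond orders in the IAO basis, at B3LYP-D3(BJ)/def2-SVP. By that measure, C3-C7 has covered 34% of the way to its product bond order at the chair transition state, and O9-C1 has covered 49% of the way to its product bond order. In the other ring shape, C3-C7 has covered 32% of the way to its product bond order at the boat transition state, and O9-C1 has covered 53% of the way to its product bond order. At this level of theory the two paths are about the same in the share of its change in bond order that C3-C7 has made and the share of its change in bond order that O9-C1 has made, all at the transition state, and the transition state is central in both paths.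

For the energies a convention is required: barriers are counted from the reactant at its lowest located minimum; unless something else is named they are given in electronic energy, in the gas phase, at M06-2X/def2-TZVP//B3LYP-D3(BJ)/def2-SVP. On which shape costs what, the forecast that the chair path would have the lower barrier holds: the barrier on the chair path, 34.1 kcal/mol, is lower than that on the boat path, 37.9 kcal/mol. As for the separation that this level of theory gives, the barrier of the boat path lies 3.8 kcal/mol above that of the chair path. On its size, the forecast of 5.0 kcal/mol for the gap by which the chair path would lie below the other came out 1.2 kcal/mol too large, which counts as a hit. Within what has been examined, the chair path is favoured over the boat path, of the paths computed. The two paths share their end point, and the calculation gives a reaction energy on the chair path of -16.1 kcal/mol between the separate, relaxed molecules of the two sides at M06-2X/def2-TZVP. At the level of the geometries themselves, the barrier at B3LYP-D3(BJ)/def2-SVP on the boat path, 31.8 kcal/mol, is higher than that on the chair path, 28.9 kcal/mol.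

What remains is how the two saddle points differ in their partial bonds. For the forming bond, the calculation finds that C3-C7 at the chair transition state, 2.28 Å, is shorter than that bond at the boat transition state, 2.35 Å. For the breaking bond, it finds that O9-C1 at the chair transition state, 1.86 Å, is shorter than that bond at the boat transition state, 1.90 Å. Which of these lengths goes with which barrier in this pair?

In this pair the lower barrier in electronic energy above the reactant at its lowest located minimum at M06-2X/def2-TZVP//B3LYP-D3(BJ)/def2-SVP in the gas phase goes with the shorter C3-C7 distance at the transition state.

In this pair the lower barrier goes with the shorter O9-C1 distance at the transition state.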